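`C[NH:9][C@H:4](N)[CH2:6][CH:1]=O`

Four atoms carry the whole event, and at the saddle point the reacting atoms N9, C1, C6 and C4 form a ring of four. What has to be known before any number is asked for? The connectivity. In `C[NH:9][C@H:4](N)[CH2:6][CH:1]=O` the carbon C4 bears the methylamino nitrogen N9 and a free amino group, C4 is joined to the methylene carbon C6, and C6 is joined to the aldehyde carbon C1. The products are `N[CH:4]=[CH2:6]` and `C[NH:9][CH:1]=O`. Reading one side against the other, N9-C1 forms, C6-C1 breaks, C4-N9 breaks, and C4-C6 rises to a double bond. The methylamino group thus changes its carbon partner, and the chain is cut into an enamine and a formamide.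

How high is the saddle point of such an exchange, and how does the answer depend on the level that is asked? A convention is needed at this point: unless something else is named, an energy here is an electronic energy at B3LYP-D3(BJ)/def2-SVP in the gas phase, and a barrier is counted from the minimum at the reactant end of the path. The saddle point and the minima on both sides were optimised at B3LYP-D3(BJ)/def2-SVP, and every other level is a single point on those geometries.

What does each level give for the barrier? The reply from the calculations is that with the saddle point and the minima on both sides kept as optimised at B3LYP-D3(BJ)/def2-SVP, the barrier in electronic energy above the minimum at the reactant end of the path in the gas phase comes to 41.8 kcal/mol at B3LYP-D3(BJ)/def2-SVP, 42.2 kcal/mol at B3LYP/def2-SVP, 46.6 kcal/mol at M06-2X/def2-TZVP and 46.4 kcal/mol at ωB97M-V/def2-TZVP.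

What lies at the far end of the path? The geometry's own level yields a reaction energy in electronic energy between the minima at the two ends of the path at B3LYP-D3(BJ)/def2-SVP in the gas phase that comes to -7.4 kcal/mol. Next stands a reaction energy in electronic energy between the minima at the two ends of the path at B3LYP/def2-SVP//B3LYP-D3(BJ)/def2-SVP in the gas phase that comes to -10.0 kcal/mol. The third level returns a reaction energy in electronic energy between the minima at the two ends of the path at M06-2X/def2-TZVP//B3LYP-D3(BJ)/def2-SVP in the gas phase that comes to -3.8 kcal/mol. The fourth brings a reaction energy in electronic energy between the minima at the two ends of the path at ωB97M-V/def2-TZVP//B3LYP-D3(BJ)/def2-SVP in the gas phase that comes to -3.5 kcal/mol.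

How does each barrier stand against that of the geometry's own level? Taking the levels in the same order, in electronic energy in the gas phase, the change from B3LYP-D3(BJ)/def2-SVP to B3LYP/def2-SVP//B3LYP-D3(BJ)/def2-SVP moves the barrier, counted from the minimum at the reactant end of the path, by 0.3 kcal/mol, which counts as about the same. For the third level, in electronic energy in the gas phase, the change from B3LYP-D3(BJ)/def2-SVP to M06-2X/def2-TZVP//B3LYP-D3(BJ)/def2-SVP raises the barrier, counted from the minimum at the reactant end of the path, by 4.7 kcal/mol. For the fourth, in electronic energy in the gas phase, the change from B3LYP-D3(BJ)/def2-SVP to ωB97M-V/def2-TZVP//B3LYP-D3(BJ)/def2-SVP raises the barrier, counted from the minimum at the reactant end of the path, by 4.5 kcal/mol.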